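Six atoms make up the ring in which the bonds change, and before anything is claimed about them the step has to be seen as drawn: `C1C[C:5](=[CH2:1])[C:8]1=[CH2:7].CCOC[CH:6]=[O:3]>>CCOC[C@@H:6]1[CH2:7][C:8]2=[C:5](CC2)[CH2:1][O:3]1`. The step drawn here, read from left to right, is a hetero-Diels-Alder reaction of a diene with a heterodienophile. Read the labels. C1 and C7 are the two methylene ends on the four-membered ring, and C6 and O3 are the carbon and oxygen of the aldehyde group. The new bonds are C7-C6 and C1-O3. C6-O3 drops to a single bond, C7-C8 and C5-C1 each drop to a single bond, and C8-C5 gains double-bond character. The product keeps the four-membered ring and gains a six-membered ring that holds the oxygen. This transition state is endo.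

What is still open? How high is the saddle point, from which starting point is that height counted, and with which method? A sceptic asks for the terms before the figure. What follows is electronic energy at ωB97M-V/def2-TZVP on geometries from B3LYP-D3(BJ)/def2-SVP in the gas phase, with each barrier counted from the separated molecules, wherever nothing else is named. On those terms the saddle point shows a barrier that comes to 23.4 kcal/mol above the separated molecules, in electronic energy at ωB97M-V/def2-TZVP//B3LYP-D3(BJ)/def2-SVP in the gas phase.

What happens if the count begins elsewhere? The two partners form a complex at the reactant end of the path, and that minimum is a starting point of its own. From it the same saddle point shows a barrier that comes to 28.0 kcal/mol above the complex of the two partners, in electronic energy at ωB97M-V/def2-TZVP//B3LYP-D3(BJ)/def2-SVP in the gas phase. How far apart do the two zeros lie at the level of the geometries? Counted from the complex of the two partners the barrier in electronic energy at B3LYP-D3(BJ)/def2-SVP in the gas phase is 7.3 kcal/mol higher than counted from the separated molecules. Keep basis-set superposition in mind: with a double-zeta basis, partners that sit close use each other's basis functions, so the complex and the saddle point both come out a few kcal/mol too low relative to the separated molecules.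

Now the method has to be questioned. Keep the geometries fixed and ask each level about the one saddle point. On the geometries optimised at B3LYP-D3(BJ)/def2-SVP, the saddle point's and those of the minima on both sides, the barrier in electronic energy above the separated molecules in the gas phase comes to 17.0 kcal/mol at B3LYP-D3(BJ)/def2-SVP, 25.9 kcal/mol at B3LYP/6-31G(d), 22.0 kcal/mol at B3LYP-D3(BJ)/def2-TZVP, 18.4 kcal/mol at PBE0-D3(BJ)/def2-TZVP and 23.4 kcal/mol at ωB97M-V/def2-TZVP. Each of those figures needs its distance from the level that made the geometries. Taking the levels in turn, from B3LYP-D3(BJ)/def2-SVP to B3LYP/6-31G(d)//B3LYP-D3(BJ)/def2-SVP the barrier, counted from the separated molecules, rises by 8.9 kcal/mol; both barriers are in electronic energy in the gas phase. Next, from B3LYP-D3(BJ)/def2-SVP to B3LYP-D3(BJ)/def2-TZVP//B3LYP-D3(BJ)/def2-SVP the barrier, counted from the separated molecules, rises by 5.0 kcal/mol; both barriers are in electronic energy in the gas phase. Then, from B3LYP-D3(BJ)/def2-SVP to PBE0-D3(BJ)/def2-TZVP//B3LYP-D3(BJ)/def2-SVP the barrier, counted from the separated molecules, rises by 1.4 kcal/mol; both barriers are in electronic energy in the gas phase.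

Where does the step lead once the saddle point is passed? The path has a reaction energy of -15.0 kcal/mol between the minima at the two ends of the path, in electronic energy at B3LYP-D3(BJ)/def2-SVP in the gas phase. The step has a reaction energy of -17.9 kcal/mol between the minima at the two ends of the path, in electronic energy at ωB97M-V/def2-TZVP//B3LYP-D3(BJ)/def2-SVP in the gas phase.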